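The bonds to be made in `C[C:6](=[O:4])[CH:1]=[C:5]=[O:3].C[Si](C)(C)[C:10]#[CH:8]>>C[Si](C)(C)[c:10]1[o:4][c:6](C)[cH:1][c:5](=[O:3])[cH:8]1` are O4-C10 and C5-C8, and no bond is drawn as broken outright. As drawn, from left to right, this step is a [4+2] cycloaddition of an alpha-oxoketene with an alkyne to a 4H-pyran-4-one.

What does the ketene partner bring? In `C[C:6](=[O:4])[CH:1]=[C:5]=[O:3]` the chain runs from O4 through C6, C1 and C5 to O3. C6 carries the methyl group and a double bond to O4. C1 carries one hydrogen, a single bond to C6 and a double bond to C5. C5 is the ketene carbon, with double bonds to C1 and to O3. The four atoms O4, C6, C1 and C5 enter the new ring, and O3 stays outside it.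

What does the alkyne bring? In `[CH:8]#[C:10][Si](C)(C)C` a triple bond joins C10 and C8. C10 carries the trimethylsilyl group, and C8 carries one hydrogen.

Which end meets which? The carbonyl oxygen O4 bonds to C10, the silyl-bearing carbon. The ketene carbon C5 bonds to C8, the carbon with the hydrogen.

What becomes of the bonds already present? C6-C1 rises to a double bond. O4-C6 drops to a single bond, and so does C1-C5. C10-C8 drops to a double bond. C5-O3 is drawn as a double bond on both sides of the arrow.

What is new in `C[c:6]1[cH:1][c:5](=[O:3])[cH:8][c:10]([Si](C)(C)C)[o:4]1`? It has a six-membered ring with O4 as its ring oxygen. C5 is now a ring carbon bearing O3, bonded to C8 as well as C1. C10 bears the trimethylsilyl group and O4 as neighbours.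

Barriers from the separated molecules, in electronic energy, in the gas phase, on geometries optimised at B3LYP-D3(BJ)/def2-SVP. Between B3LYP-D3(BJ)/def2-SVP and ωB97M-V/def2-TZVP this step's barrier moves by +9.4 kcal/mol: from 11.1 kcal/mol to 20.5 kcal/mol. The 47 steps of its class computed alike show +7.3 kcal/mol in the median for that change, eight of ten between +6.1 kcal/mol and +8.3 kcal/mol: this step lies over the upper end of that span. A next step of this class computed alike: its barrier at B3LYP-D3(BJ)/def2-SVP plus the class's median, give or take 1.2 kcal/mol, is what to expect at ωB97M-V/def2-TZVP: it held in eight of ten or more of these steps. On this step itself 11.1 kcal/mol with the median added gives 18.4 kcal/mol, 2.1 kcal/mol from the 20.5 kcal/mol at ωB97M-V/def2-TZVP: outside that allowance.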